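`C=[CH:1]C.C[N:8](C)[C:2](=O)O`

Could you show me how far apart the barrier of this step comes out in two kinds of calculation, and what I allow for on a next step of its kind?

Begin with the drawing, which puts a methyl group and a methylene end beside the reacting carbon C1, and two methyl groups on the reacting nitrogen N8: `C=[CH:1]C.C[N:8](C)[C:2](=O)O>>C=[C:1](C)[N:8](C)C.O=[CH:2]O`. Sorted by what happens to the bonds, this step stands with steps that start from two molecules, from a public data set, recomputed alike, in which likewise a carbon-hydrogen bond forms, a carbon-nitrogen bond forms, a carbon-hydrogen bond breaks and a carbon-nitrogen bond breaks. Membership goes by the changing bonds and by which of them share an atom, not by what else the molecules bear; the largest member has 9 non-hydrogen atoms.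

One molecule is propene, and C1 is its middle carbon, joined to the methyl group, double-bonded to the methylene end and carrying H1. The other is dimethylcarbamic acid, in which C2 holds a carbonyl oxygen and a hydroxyl group besides its bond to N8. The C1-H1 bond breaks and the C2-H1 bond forms, which carries H1 from one carbon to the other. In the same step the N8-C2 bond breaks and the N8-C1 bond forms, which carries the dimethylamino group the opposite way. At the saddle point the reacting atoms form a ring of four atoms. The products are an alkene whose C1 now bears the dimethylamino group, and formic acid, whose C2 now bears the former H1.

The geometries come from B3LYP-D3(BJ)/def2-SVP; the barriers, electronic energies in the gas phase, count from the separated molecules. The barrier of this step: 85.4 kcal/mol at B3LYP-D3(BJ)/def2-SVP; 89.3 kcal/mol at ωB97M-V/def2-TZVP; the move, +3.9 kcal/mol. In its class, 60 steps computed alike, the same change comes to +6.6 kcal/mol in the median and to between +4.9 kcal/mol and +11.8 kcal/mol in eight of ten: this step lies under the lower end of that span. Take the barrier at B3LYP-D3(BJ)/def2-SVP of a next step computed alike and add the median of its class; the barrier at ωB97M-V/def2-TZVP should lie within 5.2 kcal/mol of that: in the class itself that held for eight of ten or more of the steps. With nothing added this step's barriers at B3LYP-D3(BJ)/def2-SVP and at ωB97M-V/def2-TZVP lie 3.9 kcal/mol apart; the class's median added gives a sum of 92.0 kcal/mol, 2.7 kcal/mol away: within the allowance; that allowance is the span's longer side from the median: a step can lie beyond the end nearer the median and within the allowance. This step is one of the 60 steps counted.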